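What did the forecaster have in front of it? Two drawn molecules, the product, the bonds that change, the method and the medium. It had no energy, no length, no bond order. I want to walk the same road and then check each stop.

I start with the structures. Partner A is `[H]/[N:2]=[C:4](\[CH3:9])O`, which bears N2, C4, H9 and C9, and partner B is `[CH2:1]=[C:8](C)C`, which bears C1 and C8. I read the labelled reaction as `C[C:8](C)=[CH2:1].[H]/[N:2]=[C:4](/O)[CH3:9]>>C[C:8](C)([NH:2][C:4](O)=[CH2:9])[CH3:1]`. Two bonds form: C1-H9 forms and C8-N2 forms. One bond breaks: C9-H9 breaks. In the drawing N2-C4 drops to a single bond. C4-C9 rises to a double bond. C8-C1 drops to a single bond. C8 carries two methyl groups, C1 is a methylene end, and C4 carries a hydroxyl group. H9 sits on the methyl carbon C9. The reacting atoms C1, C8, N2, C4, C9 and H9 close a ring of six atoms at the transition state.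

Now the forecast, step by step. The forecaster reasoned that H9 leaves an ordinary methyl carbon with nothing to help it beyond the neighbouring double bond, so it expected the hydrogen transfer to be costly. The forecaster thought that ene-type transfers between a simple alkene and such a hydrogen source should be slow. From that it guessed its barrier. The forecaster argued that an enol replaces an imidic acid, so the energy released should be small. A transition state in the middle of the path was therefore what it expected, with H9 expected to lie roughly midway between C9 and C1. The forecaster assumed that the bond from nitrogen to C8 would run a little in front of the hydrogen shift, so it expected the breaking bond to H9 to be the shorter of the two bonds to H9.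

I commit to that picture and open the calculation. I begin with geometry. The hydrogen starts with C9-H9 at 1.10 Å at the reactant end of the path. At the saddle point the optimised structure has C1-H9 at 1.32 Å at the transition state. On this forming bond, the forecast of 1.45 Å for C1-H9 came out 0.13 Å too long, which counts as a hit. The same hydrogen still has its old partner, and I find C9-H9 at 1.52 Å. The forecast of 1.35 Å for C9-H9 came out 0.17 Å too short. The third distance of the ring belongs to nitrogen, with C8-N2 at 2.22 Å.

Lengths are one measure. I also want bond orders, and I need a convention: the charges are IAO charges and the bond orders are of Wiberg's kind, in the IAO basis, at B3LYP-D3(BJ)/def2-SVP. For the hydrogen's new bond, C1-H9 has covered 57% of the way to its product bond order at the transition state. For its old bond, C9-H9 has covered 62% of the way to its product bond order. For the bond to nitrogen, C8-N2 has covered 35% of the way to its product bond order. The guess that this bond would run in front of the hydrogen shift, leaving C9-H9 the shorter bond to H9, does not hold. Averaged, the three forming and breaking bonds have made 51% of their change in bond order on average. Where on the path does the saddle point lie? The blind forecast that the transition state would be central holds: the saddle point is central.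

The energy is left. One convention before it: barriers are counted from the separated molecules; unless something else is named they are given in electronic energy, in the gas phase, at ωB97M-V/def2-TZVP//B3LYP-D3(BJ)/def2-SVP. The climb to the six-membered ring comes out as a barrier of 43.9 kcal/mol in electronic energy above the separated molecules at ωB97M-V/def2-TZVP//B3LYP-D3(BJ)/def2-SVP in the gas phase. Against that value, the blind forecast of 40.0 kcal/mol for the barrier in electronic energy above the separated molecules at ωB97M-V/def2-TZVP//B3LYP-D3(BJ)/def2-SVP in the gas phase came out 3.9 kcal/mol too low.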